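The first reaction as drawn is `O=C1CC/[N+:6](=[CH:7]/c2ccc(Br)cc2)[N-:2]1.[CH2:4]=[O:3]>>O=C1CC[N:6]2[C@@H:7](c3ccc(Br)cc3)[O:3][CH2:4][N:2]12`. Its larger partner has a ring that holds two bonded nitrogens: N6 carries a positive charge and N2 a negative charge, and N2 sits next to the ring carbonyl group. C7 is double-bonded to N6 and bears the 4-bromophenyl group. The other molecule is formaldehyde, with C4 double-bonded to O3. The second reaction, `O=C1CC/[N+:6](=[CH:7]/C2CCC2)[N-:2]1.[CH2:4]=[O:3]>>O=C1CC[N:6]2[C@H:7](C3CCC3)[O:3][CH2:4][N:2]12`, has a cyclobutyl group on C7 and is otherwise drawn alike.

Where does the change sit relative to the reacting atoms? It sits directly on one of them. C7 takes on a new bond, as C7-O3 forms there. The other new bond, N2-C4, forms at an atom two bonds away from C7, through N6. C7-N6 drops to a single bond, and so does O3-C4.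

This leaves three open questions. What does the swap of groups do to the barrier? What do the two transition states show at C7-O3, and then at N2-C4? Where does each step end?

The barrier comes next, and here the level is ωB97M-V/def2-TZVP//B3LYP-D3(BJ)/def2-SVP in the gas phase, energies are told in electronic energy and a barrier is measured from the separated molecules, save where something else is named. From the cyclobutyl member to the 4-bromophenyl member the barrier in electronic energy above the separated molecules at ωB97M-V/def2-TZVP//B3LYP-D3(BJ)/def2-SVP in the gas phase goes up by 2.9 kcal/mol, from 0.8 kcal/mol to 3.7 kcal/mol.

Now the transition states, starting from the bond on the changed atom and moving on to the bond at N2. For the progress of these bonds and the charges on the reacting atoms, by bond order is meant the Wiberg bond order in the IAO basis, by charge the IAO charge, at B3LYP-D3(BJ)/def2-SVP. Where does each saddle point stand on its path? In the calculation, the transition state is central in both members. How do the bonds and the reacting atoms compare across the pair? Set side by side, the two members are about the same in the share of its change in bond order that C7-O3 has made, the share of its change in bond order that N2-C4 has made, the charge on C7, the charge on N2, the charge on O3 and the charge on C4, all at the transition state.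

Where does each step end? The products are `O=C1CCN2[C@@H](c3ccc(Br)cc3)OCN12` and `O=C1CCN2[C@H](C3CCC3)OCN12`, and for these two steps the reaction energy in electronic energy between the separate, relaxed molecules of the two sides at ωB97M-V/def2-TZVP//B3LYP-D3(BJ)/def2-SVP in the gas phase for the 4-bromophenyl member, -30.0 kcal/mol, is higher than that for the cyclobutyl member, -31.9 kcal/mol.

One question about the barriers remains: how does the pair look at the level used for the geometries? The calculation has it that the barrier in electronic energy above the separated molecules at B3LYP-D3(BJ)/def2-SVP in the gas phase for the cyclobutyl member, -0.7 kcal/mol, is lower than that for the 4-bromophenyl member, 3.8 kcal/mol.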